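`C[Si](C)(C)O[C:4]1=[CH:8][C@H:2](C)[O:5]1`

O5-C2 breaks, O5-C4 rises to a double bond, C8-C2 rises to a double bond and C4-C8 drops to a single bond, all in the same step of the reaction `C[Si](C)(C)O[C:4]1=[CH:8][C@H:2](C)[O:5]1>>C[Si](C)(C)O[C:4](/[CH:8]=[CH:2]/C)=[O:5]`. Of these four changes, one is the loss of a bond between two atoms. The other three concern pairs of atoms that are already bonded in the reactant, and what differs there is the bond order as drawn. Nothing new is joined to anything.

The reactant is `C[C@H]1C=C(O[Si](C)(C)C)O1`. Its ring has four members: one oxygen and three carbons, with one double bond between two of the carbons. Around the ring, as labelled in `C[Si](C)(C)O[C:4]1=[CH:8][C@H:2](C)[O:5]1`, the atoms run O5, C4, C8, C2, and C2 is joined to O5. C4 therefore carries two oxygens: the ring atom O5 and, outside the ring, the oxygen of a trimethylsilyloxy group. C8 carries a single hydrogen. C2 carries a methyl group and a hydrogen, and it is the one stereocentre of the molecule.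

The product, `C/C=C/C(=O)O[Si](C)(C)C`, is open-chained: the trimethylsilyl ester of crotonic acid, labelled `C[Si](C)(C)O[C:4](/[CH:8]=[CH:2]/C)=[O:5]`. The four carbons of its chain run from the methyl carbon through C2 and C8 to C4. O5, which sits between C2 and C4 in the reactant, is now the carbonyl oxygen on C4 alone. The trimethylsilyloxy group stays on C4 and is the second oxygen of the ester. C8 keeps its hydrogen, and C2 keeps both its methyl group and its hydrogen. The stereocentre at C2 is gone, and in its place the product has an alkene, drawn trans, between C8 and C2.

A card of this reaction's class is counted over 54 reactions that we have computed ourselves, each with a path that joins its two ends; each is, as drawn, a four-electron ring opening of a 2H-oxete; all of them are computed here along the path that forms the new stereogenic double bond in the (E) form, start from a 2H-oxete with two groups, one of them a methyl group, and have 10 to 16 non-hydrogen atoms in all. Energies are electronic energies at ωB97M-V/def2-TZVP//B3LYP-D3(BJ)/def2-SVP in the gas phase; a barrier counts from the minimum at the reactant end of the path. Eight of ten barriers of the card lie between 18.9 kcal/mol and 26.8 kcal/mol; the median is 24.9 kcal/mol. With each member left out in turn, the median of the others misses its barrier by 2.8 kcal/mol on the mean and comes within two kcal/mol for 56% of them. The card's estimate for this reaction, made without it, comes to 24.9 kcal/mol. Computed for this reaction itself, the barrier is 20.7 kcal/mol. This barrier lies inside the span in which eight of ten of the card's barriers lie. The estimate came out 4.2 kcal/mol too high, a miss larger than the card's mean error of 2.8 kcal/mol. At the saddle point, for O5-C2 the card's middle eight tenths run from 1.96 Å to 2.07 Å, the card's estimate is 1.98 Å, the calculated length 1.96 Å. By how far its bonds have changed, this is a central transition state.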